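Start with what the forecaster could see, and what was hidden from it. It had the two structures, the list of bonds that change, and the method; it had no energy, no length and no bond order. You are in the same position for the next few minutes, so look at the drawing with me.

The reactant is `O[C:4]1=[CH:3][CH2:5][O:9][NH:8]1`, a ring of five atoms. C4 carries a hydroxyl group and is doubly bonded to C3. C3 is joined to the methylene carbon C5, C5 to the ring oxygen O9, O9 to N8, and N8 back to C4. The product is `[H]/[O+]=[C:4](\[CH:3]=[CH2:5])[NH:8][O-:9]`, an open chain. What has to happen? C5-O9 breaks, and with it the ring opens. As drawn, C5-C3 rises to a double bond, C4-C3 drops to a single bond, and the bond from C4 to the hydroxyl oxygen rises to a double bond. The drawing puts a positive formal charge on the hydroxyl oxygen and a negative one on O9.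

How did the forecaster get from there to its guesses? The forecaster pictured a push from the hydroxyl oxygen through the carbon chain that would expel O9 as an anionic oxygen on nitrogen. It reasoned that separating charges without any surrounding medium should be costly, so the barrier was expected to be large. The forecaster argued that the charge separation would have to develop before the product geometry is reached, and it therefore expected a late transition state. From that it inferred that the breaking bond should already be stretched well past a normal single bond at the saddle point.

Now to the calculation, and geometry comes before energy. Where does the breaking bond start? The optimised ring has a C5-O9 distance of 1.44 Å at the reactant end of the path. At the top of the path, where the reacting atoms form a ring of five, you find a C5-O9 distance of 2.00 Å at the transition state. On this length, the forecast of 2.05 Å for C5-O9 is 0.05 Å longer than the calculated value and counts as a hit.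

How high is the climb? A convention is needed here: the level is B3LYP-D3(BJ)/def2-SVP in the gas phase and the energies are given in electronic energy, unless something else is named; a barrier is counted from the minimum at the reactant end of the path. The ring opening comes out with a 26.1 kcal/mol barrier in electronic energy above the minimum at the reactant end of the path at B3LYP-D3(BJ)/def2-SVP in the gas phase. The blind forecast of 34.0 kcal/mol for the barrier in electronic energy above the minimum at the reactant end of the path at B3LYP-D3(BJ)/def2-SVP in the gas phase lies 7.9 kcal/mol over the calculated value.

What remains is how far along the path the saddle point lies. For that you need one definition: by bond order is meant the Wiberg bond order in the IAO basis, by charge the IAO charge. The calculation finds C5-O9 with a bond order of 0.52 at the transition state, and C5-O9 stands at 53% of its change in bond order. The carbon chain at the same point shows C5-C3 with a bond order of 1.37 and C4-C3 with a bond order of 1.43. As for the place of the saddle point, the blind forecast that the transition state would be late does not hold: the saddle point is central.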